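`C1CCC([C:6]([CH:7]=[C:1]=[O:10])=[O:5])C1.C[C:2]#[CH:8]>>C[c:2]1[c:1](=[O:10])[cH:7][c:6](C2CCCC2)[o:5][cH:8]1`

`Fc1ccccc1[C:6]([CH:7]=[C:1]=[O:10])=[O:5].C[C:2]#[CH:8]>>C[c:2]1[c:1](=[O:10])[cH:7][c:6](-c2ccccc2F)[o:5][cH:8]1`

Taken from left to right as drawn, each of the two reactions is a [4+2] cycloaddition of an alpha-oxoketene with an alkyne to a 4H-pyran-4-one.

One thing changes between the two structures: the group on C6, a cyclopentyl ring in the cyclopentyl member and a 2-fluorophenyl ring in the 2-fluorophenyl member. Left-hand side of each: two molecules. One is the alpha-oxoketene, where C6 carries O5 as a carbonyl and connects through C7 to the ketene carbon C1, which bears O10. The other is the alkyne, its triple bond running between C2, which carries a methyl group, and the terminal C8. Right-hand side of each: one molecule with a six-membered ring that holds one oxygen. Going round the ring: O5, C6, C7, C1, C2, C8.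

The bond changes are the same for both members. Two bonds are new, O5-C8 and C1-C2. No bond is lost outright. O5-C6 drops to a single bond, C7-C1 drops to a single bond, C6-C7 rises to a double bond, and C8-C2, a triple bond on the left, is a double bond on the right.

Now the group itself. On both sides it stands on C6, an atom whose bonds change, and C6 is next to O5 and C7. The fluorine of the 2-fluorophenyl member stands on the ring carbon neighbouring the one bonded to C6.

Reaction energies are ranked with their signs, the more negative being the lower, and not ranked at 1.0 kcal/mol or less apart; the four numbers rest on the structures optimised at B3LYP-D3(BJ)/def2-SVP; for both members the reaction energy is taken between the separate, relaxed molecules of the two sides, right-hand side less left-hand side; the reaction energies compared are electronic ones, for the gas phase. The cyclopentyl member has a reaction energy of -62.3 kcal/mol at B3LYP-D3(BJ)/def2-SVP, the 2-fluorophenyl member one of -61.6 kcal/mol, 0.7 kcal/mol from each other: no lower member is named. For the reaction energy at ωB97M-V/def2-TZVP the calculation returns -56.3 kcal/mol for the cyclopentyl member and -54.8 kcal/mol for the 2-fluorophenyl member: a difference of 1.5 kcal/mol, and the cyclopentyl member lies lower. On paper, the 2-fluorophenyl member's reaction forwards and the cyclopentyl member's backwards add up to an exchange, whose energy is the 2-fluorophenyl member's reaction energy less the cyclopentyl member's. The step from B3LYP-D3(BJ)/def2-SVP to ωB97M-V/def2-TZVP changes the reaction energy of the cyclopentyl member by +6.0 kcal/mol and that of the 2-fluorophenyl member by +6.8 kcal/mol: the difference goes from +0.7 kcal/mol to +1.5 kcal/mol, a change of 0.8 kcal/mol. Within the class (333 counted pairs from 229 reactions), one reaction energy shifts by 6.0 kcal/mol and a pair's difference by 0.6 kcal/mol (median sizes); in eight pairs out of ten the difference changes by 1.4 kcal/mol at most; a lower member can be named at B3LYP-D3(BJ)/def2-SVP in 217 pairs: at ωB97M-V/def2-TZVP the same member is lower in 194, the other in none, and the call is too close in 23; this pair is one of the pairs counted for the class. If a further pair from the class is to be judged, no correction is applied: the difference at B3LYP-D3(BJ)/def2-SVP is taken over at ωB97M-V/def2-TZVP, and eight times out of ten that misses by 1.4 kcal/mol or less; in 194 of the 217 ranked pairs the lower member stays the same; one reaction energy alone shifts by 6.0 kcal/mol in the median, at least double the 0.6 kcal/mol of a difference; whether either level is right in itself, these counts do not say. This pair's own difference changes by 0.8 kcal/mol between the two settings, within the rule's 1.4 kcal/mol; and a ranking is possible at ωB97M-V/def2-TZVP (the cyclopentyl member lower) but not at B3LYP-D3(BJ)/def2-SVP.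

How often such an estimate holds was counted on some computed cases of the class; for further cases it may hold less often.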